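`COC(=O)c1ccccc1[C:3]1=[CH:9][C:8](=[O:1])[C:2](=[O:7])[O:6]1`

How high is the barrier when this ring throws out carbon monoxide, and how much does that number depend on the level of theory?

Start with the bonds: O6-C2 and C2-C8 have to break, and no pair of atoms that was apart gets a new bond, as you can read from `COC(=O)c1ccccc1[C:3]1=[CH:9][C:8](=[O:1])[C:2](=[O:7])[O:6]1>>COC(=O)c1ccccc1[C:3]([CH:9]=[C:8]=[O:1])=[O:6].[C-:2]#[O+:7]`. Now walk round the ring. The five-membered ring holds O6, C2, C8, C9 and C3. C2 carries O7 as a carbonyl oxygen, and C8 carries O1 in the same way. C3 bears the benzene ring, and the neighbouring position of that benzene ring holds the methyl ester group. C2 leaves with O7 as carbon monoxide, and C2-O7 rises to a triple bond. O6 stays on C3, and O6-C3 rises to a double bond. C9-C3 drops to a single bond, and C8-C9 rises to a double bond. What stays of the ring is an open chain running through C3, C9 and C8 and ending in O1. As drawn, from left to right, this step is a loss of carbon monoxide from a furan-2,3-dione to an alpha-oxoketene.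

Two questions are open. How high does the saddle point of this step lie? And what number does each level of theory give for that one saddle point?

The saddle point and the minima on both sides were optimised at B3LYP-D3(BJ)/def2-SVP, and every other level here is a single point on those structures. Energies are given in electronic energy at B3LYP-D3(BJ)/def2-SVP in the gas phase, unless something else is named, and a barrier is counted from the reactant at its lowest located minimum. For the breaking of the ring, the calculation gives a barrier of 27.9 kcal/mol in electronic energy above the reactant at its lowest located minimum at B3LYP-D3(BJ)/def2-SVP in the gas phase. Next come the single points, taking one basis set after the other. The first of them yields a barrier of 30.7 kcal/mol in electronic energy above the reactant at its lowest located minimum at M06-2X/6-31G(d)//B3LYP-D3(BJ)/def2-SVP in the gas phase. The next basis set yields a barrier of 27.8 kcal/mol in electronic energy above the reactant at its lowest located minimum at M06-2X/6-311+G(d,p)//B3LYP-D3(BJ)/def2-SVP in the gas phase. The remaining single point yields a barrier of 29.2 kcal/mol in electronic energy above the reactant at its lowest located minimum at ωB97X-D/def2-TZVP//B3LYP-D3(BJ)/def2-SVP in the gas phase.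

Now the other end of the path: what lies between the ring and the alpha-oxoketene with its carbon monoxide? For the step as a whole there is a reaction energy of 21.6 kcal/mol in electronic energy between the separate, relaxed molecules of the two sides at B3LYP-D3(BJ)/def2-SVP in the gas phase. The first single point has a reaction energy of 20.4 kcal/mol in electronic energy between the separate, relaxed molecules of the two sides at M06-2X/6-31G(d)//B3LYP-D3(BJ)/def2-SVP in the gas phase. The next one has a reaction energy of 13.5 kcal/mol in electronic energy between the separate, relaxed molecules of the two sides at M06-2X/6-311+G(d,p)//B3LYP-D3(BJ)/def2-SVP in the gas phase. The remaining one has a reaction energy of 16.1 kcal/mol in electronic energy between the separate, relaxed molecules of the two sides at ωB97X-D/def2-TZVP//B3LYP-D3(BJ)/def2-SVP in the gas phase.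

Back to the saddle point, with the levels in the same order: how far does each barrier stand from the one at the level that found the structures? Set against B3LYP-D3(BJ)/def2-SVP, M06-2X/6-31G(d)//B3LYP-D3(BJ)/def2-SVP raises the barrier, counted from the reactant at its lowest located minimum, by 2.8 kcal/mol, both in electronic energy in the gas phase. Next, set against B3LYP-D3(BJ)/def2-SVP, M06-2X/6-311+G(d,p)//B3LYP-D3(BJ)/def2-SVP moves the barrier, counted from the reactant at its lowest located minimum, by 0.1 kcal/mol, which counts as about the same, both in electronic energy in the gas phase. Finally, set against B3LYP-D3(BJ)/def2-SVP, ωB97X-D/def2-TZVP//B3LYP-D3(BJ)/def2-SVP raises the barrier, counted from the reactant at its lowest located minimum, by 1.3 kcal/mol, both in electronic energy in the gas phase.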